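Which bonds change in the step `C=[CH:4][N:6](N)C[CH:2]=[O:9]>>C=[CH:4][O:9][CH:2]1C[N:6]1N`, and how far is its barrier corrected? What changes in this step is this: a carbon-nitrogen bond forms, a carbon-oxygen bond forms, a carbon-nitrogen bond breaks and a carbon-oxygen double bond becomes a single bond; the class of this step holds steps that start from one molecule, taken from two public data sets and computed anew, that share one pattern of such changes with it. Of a structure only the changing bonds, and which of them have an atom in common, decide on membership; 9 non-hydrogen atoms is the largest member's size.

N6-C2 and C4-O9 have to be made, N6-C4 has to be broken, and C2-O9 drops to a single bond. The reactant is an open-chain aldehyde with a hydrazine nitrogen in its chain. N6 bears three groups: an amino group, a vinyl group attached through C4, and a chain methylene carbon that links it to the aldehyde carbon C2. C2 carries one hydrogen and is double-bonded to O9. C4 carries one hydrogen and a double bond to the terminal methylene carbon. At the saddle point the reacting atoms N6, C2, O9 and C4 form a ring of four atoms. The product has a new three-membered ring, an aziridine, made up of N6, C2 and the chain methylene carbon. In it N6 bears the amino group, and O9 links C2 to C4, the carbon of a vinyl group.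

In this class one molecule passes through the saddle point; its barriers here are measured from the minimum at the reactant end of the path, at B3LYP-D3(BJ)/def2-SVP, gas phase, on that level's own geometries and harmonic frequencies. No vibration is ever at rest; what all of them keep at absolute zero is the zero-point energy, and its change enters the barrier. In electronic energy the barrier is 83.9 kcal/mol, with zero-point energy 82.3 kcal/mol: this step's correction comes to -1.6 kcal/mol. 104 of this class's steps give a median correction of -1.8 kcal/mol; their middle four fifths span -3.2 kcal/mol to -0.8 kcal/mol; the step told here lies inside that range. With 1.8 kcal/mol taken off, the electronic barrier met the barrier with zero-point energy within 1.4 kcal/mol in at least four of five counted steps; the same serves for a further step of the class. Applied here the rule yields 82.1 kcal/mol, the calculation 82.3 kcal/mol; that leaves 0.2 kcal/mol, which is inside the margin.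

How often such an estimate holds was counted on some computed cases of the class; for further cases it may hold less often.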